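Let us start with the drawing on the board: `C[N:6]=[N+:8]=[N-:9].CC(=O)N(C)C[C:3]#[CH:5]>>CC(=O)N(C)C[c:3]1[n:6](C)[n:8][n:9][cH:5]1`. We look at what sits on the reacting atoms. N6 carries a methyl group and is bonded to N8, the central nitrogen with the formal positive charge, and N8 is bonded to N9, the end nitrogen with the formal negative charge. On the other partner, C3 carries a methylene group, and that methylene group is attached to an amide nitrogen that also bears a methyl group and an acetyl group. C5, at the end of the triple bond, carries a hydrogen.

Two bonds form, N6-C3 and N9-C5. The methyl-bearing nitrogen is joined to the carbon with the methylene group, and the end nitrogen to the carbon with the hydrogen. As drawn, from left to right, this step is a 1,3-dipolar cycloaddition of an azide to an alkyne. At the saddle point the reacting atoms form a ring of five atoms.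

We optimise the saddle point and the minima on both sides at B3LYP-D3(BJ)/def2-SVP, and each further level is a single point on those geometries. So we have questions to put on the board. How high is the barrier, what is the reaction energy, and how far do these numbers differ from level to level?

Unless something else is named, barriers are counted from the separated molecules and given in electronic energy, in the gas phase, at B3LYP-D3(BJ)/def2-SVP. The calculation gives a 10.1 kcal/mol barrier at B3LYP-D3(BJ)/def2-SVP in the gas phase, in electronic energy, above the separated molecules. For the whole step, from `CN=[N+]=[N-]` and `C#CCN(C)C(C)=O` to `CC(=O)N(C)Cc1cnnn1C`, we write down a reaction energy of -79.2 kcal/mol at B3LYP-D3(BJ)/def2-SVP in the gas phase, in electronic energy, between the separate, relaxed molecules of the two sides.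

What do we find when we change the basis set and keep the rest of the level's name? On those geometries we now write a 9.1 kcal/mol barrier at B3LYP-D3(BJ)/6-31G(d)//B3LYP-D3(BJ)/def2-SVP in the gas phase, in electronic energy, above the separated molecules. Beside it on the board goes a reaction energy of -80.6 kcal/mol at B3LYP-D3(BJ)/6-31G(d)//B3LYP-D3(BJ)/def2-SVP in the gas phase, in electronic energy, between the separate, relaxed molecules of the two sides. Going from B3LYP-D3(BJ)/def2-SVP to B3LYP-D3(BJ)/6-31G(d)//B3LYP-D3(BJ)/def2-SVP, in electronic energy in the gas phase, moves the barrier, counted from the separated molecules, by 1.0 kcal/mol: the two values count as about the same.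

And what do we find when both parts of the level's name change? On the same geometries we arrive at a 16.7 kcal/mol barrier at ωB97M-V/def2-TZVP//B3LYP-D3(BJ)/def2-SVP in the gas phase, in electronic energy, above the separated molecules. For the whole step we note a reaction energy of -78.7 kcal/mol at ωB97M-V/def2-TZVP//B3LYP-D3(BJ)/def2-SVP in the gas phase, in electronic energy, between the separate, relaxed molecules of the two sides. Going from B3LYP-D3(BJ)/def2-SVP to ωB97M-V/def2-TZVP//B3LYP-D3(BJ)/def2-SVP, in electronic energy in the gas phase, raises the barrier, counted from the separated molecules, by 6.6 kcal/mol.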